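`CC[CH2:7][C:1][N:5](C)C`

H7-C1 has to be made and H7-C7 has to be broken in `CC[CH2:7][C:1][N:5](C)C>>CC/[CH:7]=[CH:1]/[N:5](C)C`. The step drawn here, read from left to right, is a 1,2-shift of hydrogen in a singlet carbene.

Read the left-hand structure the way a chemist reads any starting material, from the carbon that looks odd. That carbon is C1. It carries two bonds as drawn, one to C7 and one to N5, and it bears no hydrogen at all. This is the carbene centre. N5 is the nitrogen of a dimethylamino group: it has C1 and two methyl groups on it, and it bears no hydrogen. The other neighbour of C1, C7, is a methylene carbon. It bears H7, a second hydrogen that carries no label, and an ethyl group, and C1 is its fourth bond. So C1 carries a straight three-carbon chain, joined through C7, and the molecule is neutral as drawn, with no ring anywhere.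

The named atoms are four: H7, C7, C1 and N5. One bond forms and one breaks in this step, and both belong to H7, which starts on C7 and ends on C1. C1-N5 is drawn as a single bond on both sides, and the two methyl groups on N5 and the ethyl group on C7 appear unchanged on the right.

C7-C1 rises to a double bond, and that makes the product an enamine: C1 now bears the former H7 and N5, and C7 bears its unnamed hydrogen and the ethyl group.

Counted from the reactant at its lowest located minimum; in this class one molecule passes through the saddle point; all at B3LYP-D3(BJ)/def2-SVP, geometries and harmonic frequencies too, as an ideal gas at 298.15 K and 1 atm. The Gibbs free energy of activation is the electronic barrier plus the changes in zero-point energy and thermal enthalpy, plus the entropy term, which is minus the temperature times the change in entropy. The barrier goes from 28.8 kcal/mol in electronic energy to 26.8 kcal/mol in free energy: by -2.0 kcal/mol. 117 reactions counted for the class: a median correction of -1.6 kcal/mol, four in five between -2.6 kcal/mol and -0.8 kcal/mol; here it lies inside that range. What to try on a further reaction of the class: take off 1.6 kcal/mol, allow a margin of 1.0 kcal/mol; at least four cases in five stayed inside that. What the median correction gives here, 27.2 kcal/mol, misses the computed 26.8 kcal/mol by 0.4 kcal/mol: inside the margin.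

How often such an estimate holds was counted on some computed cases of the class; for further cases it may hold less often.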